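In `CC(=O)c1ccc([N+:3](=[CH2:8])[CH-:2]/[CH:1]=[CH:10]\[CH3:4])cc1>>CC(=O)c1ccc([N:3]([CH3:8])/[CH:2]=[CH:1]\[CH:10]=[CH2:4])cc1` I look at what sits on the reacting carbons: C8 is a methylene group, double-bonded to N3, and C4 is a methyl group at the end of a carbon chain, attached to C10 of the C10-C1 double bond. H4 is one of the three hydrogens of that methyl group. N3 carries the formal positive charge and also bears an aryl ring, with an acetyl group para to the nitrogen.

As drawn, from left to right, this step is a [1,6] shift of hydrogen from a methyl group, cis to the dipole on the far carbon of the vinyl group, to the methylene end of a vinyl azomethine ylide, giving an N-methyl-1-aminodiene.

The left-hand molecule is neutral overall, with its formal negative charge on C2, the carbon next to N3, and that pair of opposite charges is what makes it an ylide. The right-hand molecule has no formal charges at all: N3 is a plain amine nitrogen and C8 is a methyl group on it.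

The H4-C8 bond is new on the product side, and the H4-C4 bond is gone. C4 ends up as a methylene end. N3-C8 drops to a single bond, and so does C10-C1. C1-C2 rises to a double bond, and C4-C10 rises to a double bond. These two double bonds make up the diene, with C2 at its nitrogen end, and C1-C2 is drawn cis.

Everything here is at B3LYP-D3(BJ)/def2-SVP in the gas phase, the geometries and harmonic frequencies too; in this class one molecule becomes another; each reaction energy is the difference between the reactant and the product, each at its lowest located minimum: what the product side has, less what the reactant side has; free energies are for ideal gases at 298.15 K, each species at 1 atm; the entropy term of a correction is minus that temperature times the change of entropy, so a loss of entropy gives it a plus sign.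

The electronic reaction energy of this step, -27.0 kcal/mol, becomes -25.2 kcal/mol in free energy: the correction amounts to +1.8 kcal/mol.

By itself the entropy term is +0.7 kcal/mol: no molecule is gained or lost, so almost none of the free motion becomes vibration, or vibration free motion; zero-point energy and thermal enthalpy make up the other +1.1 kcal/mol of the correction.

Whatever the class, over 17,607 computed steps in which one molecule becomes another, the largest with 26 non-hydrogen atoms, the median of the corrections is +0.1 kcal/mol and four in five fall between -1.6 kcal/mol and +3.1 kcal/mol; for any such step of a class not counted here the rule by the count of molecules lets the electronic reaction energy stand as the estimate; margin 3.0 kcal/mol.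

For the 127 steps counted in this class alone the correction has a median of +1.4 kcal/mol and spans +0.3 kcal/mol to +2.5 kcal/mol in four cases of five; the step told here stands inside that range.

The class's rule gives a further step's reaction energy in free energy as its electronic reaction energy plus 1.4 kcal/mol, and its margin is 1.1 kcal/mol (how far that range reaches from its median: at least four in five of the counted steps stay within that margin); a margin here is on the correction alone, not on the reaction energy's own accuracy; 1.1 kcal/mol on a median correction of 1.4 kcal/mol: more than half: what the class adds for a further step is the direction of the correction more than a number.

Here the rule by the count of molecules leaves -27.0 kcal/mol as it stands, and the calculation gives -25.2 kcal/mol: a gap of 1.8 kcal/mol, inside that rule's margin of 3.0 kcal/mol.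

By the class's median, -27.0 kcal/mol plus 1.4 kcal/mol, the estimate for this step is -25.6 kcal/mol: a gap of 0.4 kcal/mol to the computed -25.2 kcal/mol, inside the class's margin of 1.1 kcal/mol; of the two the class's rule lands nearer.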